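`FC(F)(F)[C:2]1=[C:6](c2cccnc2)[CH2:3][C:5](=[O:9])[CH2:1]1`

A: Two bonds have to break, C3-C5 and C1-C5, and both are ring bonds at the carbonyl carbon: `FC(F)(F)[C:2]1=[C:6](c2cccnc2)[CH2:3][C:5](=[O:9])[CH2:1]1>>[O+:9]#[C-:5].FC(F)(F)[C:2]([C:6](c1cccnc1)=[CH2:3])=[CH2:1]`.

B: What happens to the rest of the ring?

A: The reactant is a five-membered ring ketone with a trifluoromethyl group on C2 and a pyridine ring on C6. C5 leaves with O9 as carbon monoxide. C3-C6 rises to a double bond, C2-C1 rises to a double bond, C5-O9 rises to a triple bond, and C6-C2 drops to a single bond. C1 and C3 become the two methylene ends of the diene.

A: The step drawn here, read from left to right, is a cheletropic loss of carbon monoxide from a cyclic ketone to a diene.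

B: How high is the saddle point of this step? And which number do we call the barrier?

A: We need a convention for that: the level is ωB97M-V/def2-TZVP//B3LYP-D3(BJ)/def2-SVP in the gas phase and the energies are given in electronic energy, unless something else is named; a barrier is counted from the reactant at its lowest located minimum. On that footing, the calculation gives the loss of carbon monoxide a 56.3 kcal/mol barrier in electronic energy above the reactant at its lowest located minimum at ωB97M-V/def2-TZVP//B3LYP-D3(BJ)/def2-SVP in the gas phase.

B: Where does the barrier stand once zero-point energy comes in?

A: The step then has a 53.9 kcal/mol barrier in electronic energy with zero-point energy above the reactant at its lowest located minimum at ωB97M-V/def2-TZVP//B3LYP-D3(BJ)/def2-SVP in the gas phase.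

B: And in enthalpy?

A: Here the step shows a 54.2 kcal/mol barrier in enthalpy above the reactant at its lowest located minimum at ωB97M-V/def2-TZVP//B3LYP-D3(BJ)/def2-SVP in the gas phase.

B: Now free energy.

A: The harmonic treatment yields a 53.4 kcal/mol barrier in free energy (harmonic, 1 atm) above the reactant at its lowest located minimum at ωB97M-V/def2-TZVP//B3LYP-D3(BJ)/def2-SVP in the gas phase.

B: What happens with the low modes treated after Grimme?

A: That treatment yields a 53.7 kcal/mol barrier in free energy (low modes after Grimme, 1 atm) above the reactant at its lowest located minimum at ωB97M-V/def2-TZVP//B3LYP-D3(BJ)/def2-SVP in the gas phase.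

B: And what does the standard state change?

A: For a dissolved species, the standard state is the reference concentration at which its free energy is quoted. With the molar reference, the harmonic route gives a 53.4 kcal/mol barrier in free energy (harmonic, 1 M) above the reactant at its lowest located minimum at ωB97M-V/def2-TZVP//B3LYP-D3(BJ)/def2-SVP in the gas phase. The Grimme route gives a 53.7 kcal/mol barrier in free energy (low modes after Grimme, 1 M) above the reactant at its lowest located minimum at ωB97M-V/def2-TZVP//B3LYP-D3(BJ)/def2-SVP in the gas phase.

B: Where does the step lead?

A: The step carries a 29.6 kcal/mol reaction energy in electronic energy between the minima at the two ends of the path at B3LYP-D3(BJ)/def2-SVP in the gas phase. It also carries a 24.5 kcal/mol reaction energy in electronic energy between the minima at the two ends of the path at ωB97M-V/def2-TZVP//B3LYP-D3(BJ)/def2-SVP in the gas phase.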